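I start from what the forecaster had in hand. It saw the two structures, the list of bonds that change, the level and the medium. It saw no number from the calculation.

Here is the step as drawn: `C[C-:4]=[N+:3]=[CH:2][C:9](C)(O)[C:7]#N>>C/[C:4]([C:7]#N)=[N:3]/[CH:2]=[C:9](/C)O`. I read it atom by atom. C4 carries a formal negative charge and N3 a formal positive one. C2 sits between N3 and C9. C9 bears a methyl group, a hydroxyl group and the cyano carbon C7. In the product C7 stands on C4. That means C4-C7 forms and C9-C7 breaks. The reacting atoms C9, C2, N3, C4 and C7 make up a ring of five atoms at the transition state.

Now the forecaster's reasoning, kept short. The forecaster reasoned that a charge-separated reactant going to a neutral conjugated product should release a great deal of energy. It reasoned that the cyano group should migrate readily, since the cyano carbon could take up bonding from C4 while letting go of C9. The forecaster thought that the hydroxyl group on C9 would help by pushing electrons toward C2 as C7 leaves. From this driving force it expected a barrier that is easy to cross. It also expected an early transition state, in which the breaking bond would be only slightly stretched and the forming bond would still be long.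

I turn to the optimised geometries. I take the forming bond. The saddle point has C4-C7 measuring 2.00 Å at the transition state, and the forecast of 2.30 Å for C4-C7 is 0.30 Å longer than the calculated value. For scale, the finished bond shows C4-C7 measuring 1.46 Å at the product end of the path.

Next the breaking bond. It starts with C9-C7 measuring 1.48 Å at the reactant end of the path. At the top of the path I find C9-C7 measuring 1.60 Å at the transition state. The forecast of 1.72 Å for C9-C7 is 0.12 Å longer than the calculated value and counts as a hit.

How far have the two bonds come in terms of bonding? One convention is needed here: charges are IAO charges and bond orders are Wiberg bond orders in the IAO basis, at B3LYP-D3(BJ)/def2-SVP. Then C4-C7 stands at 37% of its change in bond order at the transition state, and C9-C7 stands at 15% of its change in bond order. I also note that on average the two forming and breaking bonds stand at 26% of their change in bond order. On where the saddle point lies along the path: the blind forecast that the transition state would be early holds: the transition state is early.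

What moves in the imaginary mode? The calculation finds a single imaginary frequency of 456i cm-1. Within that mode, C4-C7 makes up 93% of the stretching of the two forming and breaking bonds in the imaginary mode.

Only the energies remain. The convention comes in front: what follows is electronic energy at ωB97M-V/def2-TZVP on geometries from B3LYP-D3(BJ)/def2-SVP in the gas phase wherever nothing else is named, with each barrier counted from the minimum at the reactant end of the path. Between the two ends the computed path has a reaction energy in electronic energy between the minima at the two ends of the path at ωB97M-V/def2-TZVP//B3LYP-D3(BJ)/def2-SVP in the gas phase that comes to -35.3 kcal/mol. The climb to the saddle point comes out as a barrier in electronic energy above the minimum at the reactant end of the path at ωB97M-V/def2-TZVP//B3LYP-D3(BJ)/def2-SVP in the gas phase that comes to 26.4 kcal/mol. As to that height, the blind forecast of 17.0 kcal/mol for the barrier in electronic energy above the minimum at the reactant end of the path at ωB97M-V/def2-TZVP//B3LYP-D3(BJ)/def2-SVP in the gas phase lies 9.4 kcal/mol under the calculated value.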